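The ring of reacting atoms at the saddle point of `C=[C:7](C[C:8](C)=[O:1])[C:2](N)=O>>C=[C:7]1C[C@@:8]1(C)[O:1][C:2](N)=O` has four members: C2, C7, C8 and O1. This step is classed by the bonds that change in it: a carbon-carbon bond forms, a carbon-oxygen bond forms, a carbon-carbon bond breaks and a carbon-oxygen double bond becomes a single bond; the other members are steps that start from one molecule, taken from two public data sets and computed anew, that share this pattern. In the steps of one class the same bonds change and the same ones share an atom; the members have at most 10 non-hydrogen atoms. The reactant is an open chain with two carbonyl groups. C2 is the carbon of a primary amide: it carries the amino group and a double bond to its oxygen, and it is bonded to C7. C7 is an alkene carbon with a double bond to a terminal methylene group, and besides C2 it bears a bridging methylene group that links it to C8. C8 is a ketone carbon, with a methyl group and a double bond to O1. In the step, C2-C7 breaks and C2-O1 forms, and the amide carbon is then bonded to oxygen in place of carbon. C8-C7 forms, and C8-O1 drops to a single bond. The product is a carbamate of a methylenecyclopropane: C7, C8 and the bridging methylene group make a new three-membered ring. In that ring C7 bears the exocyclic double bond, and C8, a stereocentre as drawn, bears the methyl group and O1, which joins the ring to the carbamate carbon C2. The two barriers are taken from the minimum at the reactant end of the path; one level serves throughout, B3LYP-D3(BJ)/def2-SVP in the gas phase, for geometries and harmonic frequencies too; in this class one molecule passes through the saddle point. Zero-point energy is what a molecule's vibrations keep at absolute zero; a barrier takes in its change from starting point to saddle point. A correction of -2.2 kcal/mol leads from this step's barrier of 92.3 kcal/mol in electronic energy to 90.1 kcal/mol with zero-point energy. 118 of this class's steps give a median correction of -2.3 kcal/mol; their middle four fifths span -3.8 kcal/mol to -1.5 kcal/mol; the step told here lies inside that range. For a further step of the class: its electronic barrier less 2.3 kcal/mol, margin 1.5 kcal/mol: enough in at least four of five counted steps. Checked on this step itself: 90.0 kcal/mol from the rule, 90.1 kcal/mol from the calculation, a distance of 0.1 kcal/mol, inside the margin.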